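On seeing the structures, the forecaster thought of a diene and an alkene held in one chain. The step is drawn as `CO[C:5](/[CH:7]=[CH:6]/CCC[CH:3]=[CH2:4])=[CH2:1]>>CO[C:5]1=[CH:7][C@H:6]2CCC[C@H:3]2[CH2:4][CH2:1]1`.

The step drawn here, read from left to right, is an intramolecular Diels-Alder reaction.

What can be read off the drawing? C5 carries the methoxy group, and three methylene groups join C6 to C3. The drawn product has a five-membered ring fused to a six-membered ring. The new bonds are C6-C3 and C1-C4. C7-C5 rises to a double bond, while C6-C7, C5-C1 and C3-C4 each drop to a single bond.

What should set the distances between the reacting carbons? The forecaster reasoned that the methoxy group would make the diene electron-rich. It argued that the dienophile carried no acceptor, so electronic polarization should count for little. The forecaster concluded that the tether would settle the matter. It thought the short chain would keep C6 and C3 in proximity, so that C6-C3 should be the shorter distance. It expected C1-C4, at the remote methoxy end, to be noticeably longer.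

How high should the climb be? The forecaster reasoned that an unactivated dienophile would push the barrier up. It thought that folding the three-carbon tether would add a further cost. It expected the methoxy group and the preorganization of the chain to lower the barrier somewhat. The forecaster concluded with one figure for the electronic barrier.

Where should the transition state sit between the two ends? The forecaster reasoned that both forming bonds would still be far from their final lengths and that the pi bonds would be only partly broken. It concluded that the transition state would be central.

Now for the calculation, and for the kind of path that joins the two ends. The path runs in one stage.

What are the distances? The optimised transition state has C6-C3 measuring 2.30 Å at the transition state. The forecast of 2.15 Å for C6-C3 turned out 0.15 Å too short, which counts as a hit.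

The same structure has C1-C4 measuring 2.15 Å. The forecast of 2.40 Å for C1-C4 turned out 0.25 Å too long.

Side by side, C6-C3 at the transition state, 2.30 Å, is longer than C1-C4, 2.15 Å. The forecast that C6-C3 would be the shorter of the two does not hold. The path closes with C6-C3 measuring 1.55 Å at the product end of the path and C1-C4 measuring 1.53 Å.

How high is the climb? Unless something else is named, an energy here is an electronic energy at ωB97M-V/def2-TZVP on geometries from B3LYP-D3(BJ)/def2-SVP in the gas phase and a barrier is counted from the minimum at the reactant end of the path. Along this path the calculation gives a barrier of 28.2 kcal/mol at ωB97M-V/def2-TZVP//B3LYP-D3(BJ)/def2-SVP in the gas phase, in electronic energy, above the minimum at the reactant end of the path. The blind forecast of 26.0 kcal/mol for the barrier in electronic energy above the minimum at the reactant end of the path at ωB97M-V/def2-TZVP//B3LYP-D3(BJ)/def2-SVP in the gas phase turned out 2.2 kcal/mol too low.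

The step as a whole comes with a -36.2 kcal/mol reaction energy at ωB97M-V/def2-TZVP//B3LYP-D3(BJ)/def2-SVP in the gas phase, in electronic energy, between the minima at the two ends of the path.

How far have the bonds come on the way to the saddle point? Bond orders are Wiberg bond orders in the IAO basis and charges are IAO charges, at B3LYP-D3(BJ)/def2-SVP. The two new bonds appear with a bond order of 0.33 for C6-C3 at the transition state and a bond order of 0.43 for C1-C4. The bonds of the starting chain stand with a bond order of 1.50 for C6-C7, a bond order of 1.40 for C5-C1 and a bond order of 1.50 for C3-C4. The bond between the two middle diene carbons has a bond order of 1.33 for C7-C5. On average the two forming bonds stand at 38% of their change in bond order, and the structure has a synchronicity of 0.88 at the transition state. The blind forecast that the transition state would be central does not hold: the transition state is early.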